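`COc1ccc([C:6]2=[CH:7][C@@:11]3(F)[C:3](=O)[O:2][C@@H:4]2[CH:9]=[CH:5]3)cc1>>O=[C:3]=[O:2].COc1ccc(-[c:6]2[cH:4][cH:9][cH:5][c:11](F)[cH:7]2)cc1`

`C[Si](C)(C)[C:6]1=[CH:7][C@@:11]2(F)[C:3](=O)[O:2][C@@H:4]1[CH:9]=[CH:5]2>>O=[C:3]=[O:2].C[Si](C)(C)[c:6]1[cH:4][cH:9][cH:5][c:11](F)[cH:7]1`

The pair shown is made of two reactions of a single class: from left to right as drawn, a retro-Diels-Alder loss of carbon dioxide from the bicyclic adduct of a 2-pyrone and an alkyne each time.

Single swap: the 4-methoxyphenyl member carries a 4-methoxyphenyl group on C6, and the trimethylsilyl member carries a trimethylsilyl group there. Left-hand side of each: one bridged bicycle with C4 and C11 as bridgeheads, joined by three two-atom bridges, namely the double bond C7-C6, the double bond C5-C9, and the O2-C3 link. C3 carries the carbonyl oxygen and C11 the fluorine. Right-hand side of each: two molecules, carbon dioxide holding C3 and O2, and a benzene ring made up of C4, C5, C6, C7, C9 and C11, with the fluorine on C11 and the varied group on C6.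

Bond changes, the same for both members: C11-C3 breaks and C4-O2 breaks. O2-C3 rises to a double bond. C11-C5, C11-C7, C9-C4 and C4-C6 gain double-bond character as bonds of the benzene ring. C5-C9 and C7-C6, double on the left, are bonds of that benzene ring on the right.

Where the group stands: on the left, directly on C6, an atom of both C4-C6 and C7-C6. C6 is bonded to C4, an end of the broken C4-O2, and C7 stands between C6 and C11, an end of the broken C11-C3. On the right, the group is on the ring atom C6, flanked by C4 and C7, with C7 between it and the fluorine-bearing C11.

The reaction energies compared are electronic ones, from the single level B3LYP-D3(BJ)/def2-SVP; a reaction energy is, for both members, the difference between the separate, relaxed molecules of the two sides, left-hand side subtracted from right-hand side; in the solvent model no structure is relaxed again: reactants and products stand as optimised in the gas phase; two reaction energies within 1.0 kcal/mol of each other are too close to call; otherwise the more negative one is named as the lower.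

In the gas phase the 4-methoxyphenyl member shows a reaction energy of -50.5 kcal/mol, the trimethylsilyl member one of -49.1 kcal/mol; the 4-methoxyphenyl member's reaction energy is the lower of the two, by 1.4 kcal/mol.

In a conductor-like polarizable continuum model of toluene the reaction energy of the 4-methoxyphenyl member is -48.7 kcal/mol and that of the trimethylsilyl member -47.2 kcal/mol; the difference comes to 1.5 kcal/mol, and the lower value belongs to the 4-methoxyphenyl member.

Subtracting the 4-methoxyphenyl member's reaction energy from the trimethylsilyl member's gives the energy of a formal exchange: the trimethylsilyl member's reaction forwards, the 4-methoxyphenyl member's backwards.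

The step from the gas phase to the conductor-like model of toluene changes the reaction energy of the 4-methoxyphenyl member by +1.8 kcal/mol and that of the trimethylsilyl member by +1.9 kcal/mol; the difference between the two changes by 0.1 kcal/mol, from +1.4 kcal/mol to +1.5 kcal/mol.

In this class, where 326 pairs of 245 reactions are counted, this change of medium shifts a reaction energy by 1.6 kcal/mol and the difference within a pair by 0.1 kcal/mol, median sizes; in eight pairs out of ten the difference changes by at most 0.3 kcal/mol; ranking is possible in the gas phase for 247 pairs: in the conductor-like model of toluene the ranking comes out the same in 239, opposite in none, too close to call in 8; this pair is part of that count.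

For one more pair from the class, the difference in the gas phase is kept as the estimate in the conductor-like model of toluene, with 0.3 kcal/mol either way covering eight cases out of ten; the lower member stays the lower in 239 of 247 pairs that can be ranked; for a single reaction energy the median shift is 1.6 kcal/mol, two times the difference's 0.1 kcal/mol or more; what is measured is the change of medium, not the error of the continuum model.

This pair's own difference changes by 0.1 kcal/mol between the two settings, within the rule's 0.3 kcal/mol; in the gas phase as in the conductor-like model of toluene, the lower reaction energy belongs to the 4-methoxyphenyl member.

How often such an estimate holds was counted on some computed cases of the class; for further cases it may hold less often.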